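Question: which bonds does this step make, and between which labelled atoms, when it is read from the drawn structures alone?

On the reactant side stands `N#Cc1cccc(-c2cn[c:9]([N:8]=[N+:2]=[N-:1])[n:5]c2)c1`: a pyrimidine ring with an azide group on C9 and a cyanophenyl group on the ring carbon across from C9. The azide group is bonded to C9 through N8 and runs on through N2 to its end atom N1, with a formal positive charge on N2 and a formal negative charge on N1. Next to C9 in the ring stands the ring nitrogen N5, which bears no substituent. On the product side stands `N#Cc1cccc(-c2cn[c:9]3[n:8][n:2][n:1][n:5]3c2)c1`. As drawn, from left to right, this step is an azide-tetrazole ring closure.

The new bond is N5-N1: the end atom of the azide group is joined to the ring nitrogen beside C9. No bond is drawn as breaking, and both sides hold the same atoms, with the product an isomer of the reactant. N5-N1 completes a five-membered ring of C9, N8, N2, N1 and N5, and this tetrazole ring is fused to the pyrimidine ring at C9 and N5. N5 is bonded to two atoms in the reactant and to three in the product. C9-N8, drawn as a single bond to an open chain in the reactant, is a ring bond in the product and gains double-bond character. The formal charges on N2 and N1 are gone on the product side, where the drawing carries none.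

A single level serves throughout, B3LYP-D3(BJ)/def2-SVP in the gas phase, for geometries and harmonic frequencies too; both reaction energies are differences between the reactant and the product, each at its lowest located minimum, product side less reactant side; the class is one in which one molecule becomes another; 298.15 K, every species an ideal gas at 1 atm. This step's reaction energy is 7.1 kcal/mol in electronic energy and 9.0 kcal/mol in free energy: a correction of +1.9 kcal/mol. The entropy term alone comes to +1.7 kcal/mol: as many molecules leave as entered, and what changes is mostly vibration; beside the entropy term stands +0.2 kcal/mol of zero-point energy and thermal enthalpy. For the 14,077 computed steps of whatever class in which one molecule becomes another, the largest with 26 non-hydrogen atoms, 0.0 kcal/mol is the median correction, and from -1.7 kcal/mol to +2.8 kcal/mol lie four in five; for a step whose class is not counted, that gives: the electronic reaction energy as it stands, margin 2.8 kcal/mol. For the 401 steps counted in this class alone the correction has a median of +2.2 kcal/mol and spans +1.9 kcal/mol to +2.7 kcal/mol in four cases of five; this step lies at the lower end of that range. With the class known, add 2.2 kcal/mol to a further step's electronic reaction energy to get the one in free energy, with a margin of 0.5 kcal/mol, as far as that range reaches from the median; what the margin covers is the correction's spread, not the error of a reaction energy. This step by the coarser rule: 7.1 kcal/mol unchanged, against 9.0 kcal/mol from the calculation, a gap of 1.9 kcal/mol, inside that rule's margin of 2.8 kcal/mol. Worked with the class's median, 7.1 kcal/mol plus 2.2 kcal/mol comes to 9.3 kcal/mol, 0.3 kcal/mol from the computed 9.0 kcal/mol, inside the class's margin of 0.5 kcal/mol; the nearer estimate is the class's.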